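The reactant `COc1cccc([S@H+:9][SiH2-:2])c1` bears a benzene ring on the sulfur S9, with a methoxy group meta to that sulfur, and the product is `COc1cccc([S:9][SiH3:2])c1`. As drawn, from left to right, this step is a shift of a hydrogen from sulfur to silicon in the Lewis adduct of a silylene with a single thiol molecule, the second half of the insertion into the S-H bond, computed in the gas phase. The two sides hold the same atoms, with one molecule on each side. The reactant carries two formal charges of opposite sign: plus on S9 and minus on Si2. S9 is three-coordinate there, with the hydrogen H9 as one of its substituents and one lone pair, and the drawing gives this sulfur a defined configuration. Si2 holds two hydrogens of its own and a lone pair. Sulfur and silicon are both third-row elements. The product is an uncharged aryl silyl sulfide, with no formal charge on S9 or on Si2. One bond is new on the product side, Si2-H9, and one bond is gone, S9-H9. In the product, S9 is two-coordinate, with two lone pairs, and it is no longer a stereocentre. Si2 is four-coordinate there, bears three hydrogens, the former H9 among them, and has no lone pair. For both reaction energies the reactant side's energy is taken off the product side's: a difference between the reactant and the product, each at its lowest located minimum; the geometries, the harmonic frequencies and the energies all come from one level, B3LYP-D3(BJ)/def2-SVP in the gas phase; throughout this class one molecule becomes another; free energies are for ideal gases at 298.15 K, each species at 1 atm; the entropy term of a correction is minus that temperature times the change of entropy, so a loss of entropy gives it a plus sign. The electronic reaction energy of this step, -45.4 kcal/mol, becomes -44.6 kcal/mol in free energy: the correction amounts to +0.8 kcal/mol. By itself the entropy term is +0.2 kcal/mol: no molecule is gained or lost, so almost none of the free motion becomes vibration, or vibration free motion; the rest of the correction, +0.6 kcal/mol, is zero-point energy and thermal enthalpy. Leaving the class aside and counting all 17,607 computed steps in which one molecule becomes another, none larger than 26 non-hydrogen atoms, the corrections have +0.1 kcal/mol as their median, and four in five of them lie from -1.6 kcal/mol to +3.1 kcal/mol; where no class is known, the rule by the count of molecules adds nothing to the electronic reaction energy; keep a margin of 3.0 kcal/mol. In this one class 141 steps are counted: median correction +1.3 kcal/mol, four fifths of them between +0.5 kcal/mol and +2.2 kcal/mol; this step lies inside that range. To estimate the reaction energy in free energy of a further step of this class, add 1.3 kcal/mol to its electronic reaction energy and allow a margin of 0.9 kcal/mol, that range's farthest reach from its median, which covers at least four in five of the counted steps; a margin here is on the correction alone, not on the reaction energy's own accuracy; this class's margin exceeds half of its median correction (0.9 kcal/mol against 1.3 kcal/mol): four in five counted steps are corrected the same way, by anything from +0.5 kcal/mol to +2.2 kcal/mol, so the class's rule gives the sign rather than the amount. On this step the rule by the count of molecules adds nothing: -45.4 kcal/mol against -44.6 kcal/mol computed, 0.8 kcal/mol apart, inside the count's margin of 3.0 kcal/mol. With the class known, -45.4 kcal/mol plus 1.3 kcal/mol comes to -44.1 kcal/mol, which leaves 0.5 kcal/mol to the computed -44.6 kcal/mol, inside the class's margin of 0.9 kcal/mol; of the two the class's rule lands nearer.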